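Look at `C1CC1[N+:9](=[CH2:6])[O-:4].CO/[CH:7]=[CH:5]/C>>CO[C@@H:7]1[O:4][N:9](C2CC2)[CH2:6][C@H:5]1C` and name the bonds: C6-C5 forms and O4-C7 forms, and on the way C6-N9 drops to a single bond and C5-C7 drops to a single bond. As drawn, from left to right, this step is a 1,3-dipolar cycloaddition of a nitrone to an alkene. What do you have on each side? On the left stands `[CH2:6]=[N+:9]([O-:4])C1CC1`: C6 is its methylene end, N9 carries the positive charge and a three-membered carbon ring, and O4 carries the negative charge. Beside it stands `C/[CH:5]=[CH:7]/OC`, where C7 bears the methoxy group and C5 the methyl group. On the right you find `CO[C@@H:7]1[O:4][N:9](C2CC2)[CH2:6][C@H:5]1C`, with a five-membered ring that runs O4, N9, C6, C5, C7 and back to O4. The transition state is exo, with the methyl group as the reference.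

Three questions stand open. How high is the barrier of this step? From which starting point do you count it? And how far does the number move when the energy method changes on the same structures?

Let us fix the setting, unless another is named: electronic energy, ωB97M-V/def2-TZVP//B3LYP-D3(BJ)/def2-SVP, the gas phase, with a barrier measured from the separated molecules. For this step the calculation finds a barrier of 14.5 kcal/mol in electronic energy above the separated molecules at ωB97M-V/def2-TZVP//B3LYP-D3(BJ)/def2-SVP in the gas phase.

Now the starting point. The two partners also form a complex, a minimum of its own at the reactant end of the path. Take that minimum as your zero and the same saddle point has a barrier of 19.2 kcal/mol in electronic energy above the complex of the two partners at ωB97M-V/def2-TZVP//B3LYP-D3(BJ)/def2-SVP in the gas phase. How far apart do the two zeros lie on the level that made the structures? Counted from the complex of the two partners the barrier in electronic energy at B3LYP-D3(BJ)/def2-SVP in the gas phase is 6.4 kcal/mol higher than counted from the separated molecules. The depth of the complex is no sharp number here: in a double-zeta basis close partners borrow each other's basis functions, and that lowers both the complex and the transition state by a few kcal/mol against the separated molecules.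

Now the level of theory. What does each one give for the same saddle point? Keeping the structures of the saddle point and of the minima on both sides as B3LYP-D3(BJ)/def2-SVP gave them, the barrier in electronic energy above the separated molecules in the gas phase is 8.2 kcal/mol at B3LYP-D3(BJ)/def2-SVP, 8.0 kcal/mol at B3LYP-D3(BJ)/6-31G(d), 7.6 kcal/mol at PBE0-D3(BJ)/def2-SVP and 14.5 kcal/mol at ωB97M-V/def2-TZVP. And the shift against the level of the geometries? With B3LYP-D3(BJ)/def2-SVP as the reference, B3LYP-D3(BJ)/6-31G(d)//B3LYP-D3(BJ)/def2-SVP moves the barrier, counted from the separated molecules, by no more than 0.2 kcal/mol, in electronic energy in the gas phase: the two values count as about the same. Next, with B3LYP-D3(BJ)/def2-SVP as the reference, PBE0-D3(BJ)/def2-SVP//B3LYP-D3(BJ)/def2-SVP moves the barrier, counted from the separated molecules, by no more than 0.6 kcal/mol, in electronic energy in the gas phase: the two values count as about the same.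

Where does the step lead, once the ring has closed? The step has a -25.9 kcal/mol reaction energy in electronic energy between the minima at the two ends of the path at B3LYP-D3(BJ)/def2-SVP in the gas phase. The path ends with a -31.5 kcal/mol reaction energy in electronic energy between the minima at the two ends of the path at ωB97M-V/def2-TZVP//B3LYP-D3(BJ)/def2-SVP in the gas phase.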